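On seeing the structures, the forecaster thought of a dipole adding across a triple bond in a single event. The drawn molecules allow that reading: `C[N-:7][N+:9]#[C:5]C(F)(F)F` has a carbon end, C5, bearing the trifluoromethyl group, and a nitrogen end, N7, bearing a methyl group and the formal negative charge, with N9 between them. The alkyne `[CH:2]#[C:1]C(C)=O` has C1 next to the acetyl group and C2 with its hydrogen. C5-C1 forms and N7-C2 forms, and the product `CC(=O)c1cn(C)nc1C(F)(F)F` is a ring of five atoms.

The forecaster reasoned that pi bonds would be traded for sigma bonds and that much energy should be released. It reasoned that the saddle point should therefore come early, with both new bonds still long. To the forecaster, N7 was the nucleophilic end of the dipole, and C2 was thought to be the electron-poor end of the alkyne. The nitrogen-carbon contact was therefore expected to be the shorter of the two. The carbon-carbon contact was expected to stay longer, since the forecaster judged both carbons to be electron-poor ends, mistakenly in the case of C1, as the electron-poor end of the alkyne is C2. For the barrier, the forecaster assumed a small electronic climb, and it reasoned that joining two molecules should add a large entropy cost.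

What has to be known before any of this can be weighed? The names come before anything else: partner A is `C[N-:7][N+:9]#[C:5]C(F)(F)F`, which bears C5, N7 and N9, and partner B is `[CH:2]#[C:1]C(C)=O`, which bears C1 and C2.

How long are the new contacts at the saddle point? The optimised structure has C5-C1 measuring 2.42 Å at the transition state. The forecast of 2.40 Å for C5-C1 is 0.02 Å shorter than the calculated value and counts as a hit. The other contact appears with N7-C2 measuring 2.33 Å. On that nitrogen-carbon distance, the forecast of 2.20 Å for N7-C2 is 0.13 Å shorter than the calculated value and counts as a hit.

A distance alone does not tell how much bonding is present, and a measure has to be fixed: the bond orders are of Wiberg's kind, in the IAO basis, at B3LYP-D3(BJ)/def2-SVP. By that measure, the bond order of C5-C1 at the transition state, 0.18, and that of N7-C2, 0.21, are about the same. How much of the whole change does that amount to? In the calculation, the two forming bonds have made 15% of their change in bond order on average at the transition state. Where on the path does the saddle point then stand? The blind forecast that the transition state would be early holds: the saddle point is early.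

What does reaching this geometry cost each molecule? An energy needs its convention, which is this: energies are given in free energy (harmonic, 1 M) at ωB97M-V/def2-TZVP//B3LYP-D3(BJ)/def2-SVP in the gas phase, unless something else is named, and a barrier is counted from the separated molecules. Split into its parts, the 9.3 kcal/mol of electronic energy to distort partner A, the 4.2 kcal/mol of electronic energy to distort partner B and the electronic interaction energy of -12.8 kcal/mol between them add up to the barrier of 0.7 kcal/mol in electronic energy above the separated molecules at B3LYP-D3(BJ)/def2-SVP in the gas phase.

One question is still open. How high is the climb in free energy? The calculation finds a barrier in free energy (harmonic, 1 M) above the separated molecules at ωB97M-V/def2-TZVP//B3LYP-D3(BJ)/def2-SVP in the gas phase that comes to 17.9 kcal/mol. Set against this number, the blind forecast of 21.0 kcal/mol for the barrier in free energy (harmonic, 1 M) above the separated molecules at ωB97M-V/def2-TZVP//B3LYP-D3(BJ)/def2-SVP in the gas phase lies 3.1 kcal/mol over the calculated value.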